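The chain of `[CH2:1]=[CH:8]/[CH:7]=[CH:6]/COC` has two ends that differ as drawn: C1 is a bare methylene end, and C6 carries a methoxymethyl group. In `[O:2]=[CH:3]CC(F)F` the carbonyl carbon C3 carries a difluoroethyl group, and the carbonyl oxygen O2 carries nothing further. The two molecules meet in the step `COC/[CH:6]=[CH:7]/[CH:8]=[CH2:1].FC(F)C[CH:3]=[O:2]>>COC[C@H:6]1[CH:7]=[CH:8][CH2:1][C@@H:3](CC(F)F)[O:2]1`. The step drawn here, read from left to right, is a hetero-Diels-Alder reaction of a diene with a heterodienophile. Two bonds form, C1-C3 and C6-O2, and a six-membered ring closes that contains C6, C7, C8, C1, C3 and O2. In the same step C3-O2 drops to a single bond, C1-C8 and C7-C6 each drop to a single bond, and C8-C7 rises to a double bond. The product carries the methoxymethyl group on C6 and the difluoroethyl group on C3, both next to O2.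

The saddle point and the minima on both sides were optimised at B3LYP-D3(BJ)/def2-SVP in gas phase, and at that saddle point the reacting atoms form a ring of six atoms, in an endo shape. Two questions stand open. How high is the barrier to this saddle point, and how far does the number differ from one level of theory to another? How far does the reaction energy differ between those levels?

Energies are given in electronic energy at B3LYP-D3(BJ)/def2-SVP in the gas phase and a barrier is counted from the separated molecules, unless something else is named. The calculation arrives at a barrier of 14.3 kcal/mol at B3LYP-D3(BJ)/def2-SVP in the gas phase, in electronic energy, above the separated molecules. For the overall step it finds a reaction energy of -30.5 kcal/mol at B3LYP-D3(BJ)/def2-SVP in the gas phase, in electronic energy, between the separate, relaxed molecules of the two sides.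

Every other level here is a single point on the geometries already found. The first keeps the basis set of the optimisation, and it yields a barrier of 24.7 kcal/mol at B3LYP/def2-SVP//B3LYP-D3(BJ)/def2-SVP in the gas phase, in electronic energy, above the separated molecules. The overall step comes to a reaction energy of -23.6 kcal/mol at B3LYP/def2-SVP//B3LYP-D3(BJ)/def2-SVP in the gas phase, in electronic energy, between the separate, relaxed molecules of the two sides. In electronic energy in the gas phase, the change from B3LYP-D3(BJ)/def2-SVP to B3LYP/def2-SVP//B3LYP-D3(BJ)/def2-SVP raises the barrier, counted from the separated molecules, by 10.4 kcal/mol.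

The next level brings another functional and another basis set. Its single point yields a barrier of 21.5 kcal/mol at M06-2X/def2-TZVP//B3LYP-D3(BJ)/def2-SVP in the gas phase, in electronic energy, above the separated molecules. For the overall step there is a reaction energy of -30.6 kcal/mol at M06-2X/def2-TZVP//B3LYP-D3(BJ)/def2-SVP in the gas phase, in electronic energy, between the separate, relaxed molecules of the two sides. In electronic energy in the gas phase, the change from B3LYP-D3(BJ)/def2-SVP to M06-2X/def2-TZVP//B3LYP-D3(BJ)/def2-SVP raises the barrier, counted from the separated molecules, by 7.2 kcal/mol.

The remaining level again brings a functional and a basis set of its own. This single point comes to a barrier of 20.3 kcal/mol at ωB97X-D/6-311+G(d,p)//B3LYP-D3(BJ)/def2-SVP in the gas phase, in electronic energy, above the separated molecules. The overall step stands at a reaction energy of -30.3 kcal/mol at ωB97X-D/6-311+G(d,p)//B3LYP-D3(BJ)/def2-SVP in the gas phase, in electronic energy, between the separate, relaxed molecules of the two sides. In electronic energy in the gas phase, the change from B3LYP-D3(BJ)/def2-SVP to ωB97X-D/6-311+G(d,p)//B3LYP-D3(BJ)/def2-SVP raises the barrier, counted from the separated molecules, by 6.0 kcal/mol.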